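The bonds to be made in `C/[N:8]=[N+:6](\C)[N-:5]C(=O)C(F)(F)F.C[C:3]#[CH:9]>>C[N:8]1[N:6](C)[N:5](C(=O)C(F)(F)F)[CH:9]=[C:3]1C` are N8-C3 and N5-C9, and the two bonds to be reduced in order are N8-N6 and C3-C9. The step drawn here, read from left to right, is a 1,3-dipolar cycloaddition of an azimine to an alkyne. The azimine `C/[N:8]=[N+:6](\C)[N-:5]C(=O)C(F)(F)F` is an open chain of three nitrogen atoms, N8, N6 and N5. N8 carries a methyl group and is joined by a double bond to N6. N6 carries the formal positive charge and a second methyl group. N5 carries the formal negative charge and a trifluoroacetyl group, whose carbonyl carbon is bonded directly to N5. N6 and N5 are joined by a single bond, which stays as drawn. The alkyne `[CH:9]#[C:3]C` is propyne. Its triple bond C3-C9 has two different ends: C3 bears a methyl group, and C9, the terminal carbon, bears a hydrogen atom. The labels pair the ends of the chain with the ends of the alkyne: N8, the methyl-bearing terminus of the azimine, meets C3, the methyl-bearing alkyne carbon, while N5, the acylated terminus, meets C9. N8-C3 forms and N5-C9 forms. N8-N6 drops to a single bond, and C3-C9 drops to a double bond. The product `C[C:3]1=[CH:9][N:5](C(=O)C(F)(F)F)[N:6](C)[N:8]1C` has a new five-membered ring of three nitrogen atoms and two carbon atoms, and the formal charges of the azimine are gone. N8 now bears C3 beside its methyl group, and N5 bears C9 beside its trifluoroacetyl group. On geometries from B3LYP-D3(BJ)/def2-SVP throughout: electronic energies in the gas phase, with barriers from the separated molecules. Between B3LYP/def2-SVP and B3LYP-D3(BJ)/def2-SVP this step's barrier moves by -8.4 kcal/mol: from 16.7 kcal/mol to 8.3 kcal/mol. The 255 steps of its class computed alike show -8.8 kcal/mol in the median for that change, eight of ten between -10.2 kcal/mol and -7.4 kcal/mol: this step lies inside that span. For a next step of this class computed alike: add the class's median to the barrier at B3LYP/def2-SVP and allow for 1.4 kcal/mol: so near the sum came to the barrier at B3LYP-D3(BJ)/def2-SVP in eight of ten or more of these steps. Held against this step: the sum, 7.9 kcal/mol, lies 0.4 kcal/mol from the barrier at B3LYP-D3(BJ)/def2-SVP, 8.3 kcal/mol: inside the allowance.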